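Student: Here is a step: `Brc1cc[c:8]([O:6]/[CH:9]=[N:1]/c2ccccc2)cc1>>Brc1cc[c:8]([N:1](c2ccccc2)[CH:9]=[O:6])cc1`. As drawn, from left to right, this step is a Chapman rearrangement. Which bonds have to be made and broken, and what sits at the reacting atoms?

Tutor: The bond to be made is C8-N1, and the bond to be broken is C8-O6. Take the left side atom by atom. C8 is a carbon of a six-membered benzene ring, and bromine stands on the ring carbon opposite it. O6 links C8 to C9. C9 carries one hydrogen and a double bond to N1, and N1 carries an unsubstituted phenyl group. This makes the reactant an aryl formimidate, drawn with O6 and that phenyl group on opposite sides of the double bond. Now the right side. C8 passes from O6 to N1, and the bromine-bearing ring stands on nitrogen. N1 has three carbon partners there: C8, C9 and the phenyl carbon. No hydrogen stands on N1 on either side of the arrow. O6-C9 rises to a double bond, and C9-N1 drops to a single bond. O6 has C9 as its one partner, as a carbonyl oxygen, and C9 is a formyl carbon. The product is a formamide whose nitrogen carries two aryl groups. As its zero a barrier has the reactant at its lowest located minimum; the geometries are those optimised in the gas phase, and a solvent model enters by single-point energies on them; the level is B3LYP-D3(BJ)/def2-SVP throughout, and the kind of energy is electronic. This step's barrier stands at 44.5 kcal/mol in the gas phase and at 41.9 kcal/mol in a conductor-like polarizable continuum model of acetonitrile, and the shift is -2.6 kcal/mol. Across the 151 steps counted in this class, the median of the shifts is -2.1 kcal/mol, and -3.5 kcal/mol to -1.1 kcal/mol is the span of eight in ten; this step is one of the counted; it lies within that span. Should a further step of the class come up, the barrier in the conductor-like model of acetonitrile is estimated as the one in the gas phase less 2.1 kcal/mol, in most cases within 1.4 kcal/mol, the span's greatest distance from the median; the margin speaks of the shift alone and leaves open whether the continuum model is right; more than half of the median shift is margin here (1.4 kcal/mol of 2.1 kcal/mol): the direction carries to a further step, the size much less so. Carried out on this step, the rule gives 44.5 kcal/mol less 2.1 kcal/mol, that is 42.4 kcal/mol, while the conductor-like model of acetonitrile gives 41.9 kcal/mol; the two lie 0.5 kcal/mol apart, inside the margin; without the 2.1 kcal/mol of the rule the gap is 2.6 kcal/mol.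

How often such an estimate holds was counted on some computed cases of the class; for further cases it may hold less often.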